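The ring of atoms in which the bonds change, four atoms at the saddle point, belongs to this reaction: `[H]/[N:7]=[C:2](/N)N[N:4](N)[CH:8]=C>>C=[CH:8][NH:7][C:2]1(N)N[N:4]1N`. This step is classed by the bonds that change in it: two carbon-nitrogen bonds form, a carbon-nitrogen bond breaks and a carbon-nitrogen double bond becomes a single bond; the other members are steps that start from one molecule, taken from a public data set and computed anew, that share this pattern. Of a structure only the changing bonds, and which of them have an atom in common, decide on membership; 10 non-hydrogen atoms is the largest member's size.

Which atoms make up that ring at the saddle point? They are N4, C2, N7 and C8, in that order round it.

What does the starting molecule carry at these atoms? It is an open chain. C2 has a double bond to N7, which bears one hydrogen. C2 also bears an amino group and an unlabelled nitrogen with one hydrogen, and that nitrogen links C2 to N4. N4 bears a second amino group and the vinyl group, which is attached through C8.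

Which bonds change? N4-C8 breaks, and C8-N7 forms: the vinyl group stands on N7 in the product. N4-C2 forms as well, and C2-N7 drops to a single bond.

What is new in the product? It has a three-membered ring of C2, N4 and the unlabelled nitrogen. C2 now bears four single bonds, to both ring nitrogens, to its amino group and to N7. N4 bears its amino group and two ring bonds. N7 bears one hydrogen, C2 and the vinyl group.

The two barriers are taken from the minimum at the reactant end of the path; one level serves throughout, B3LYP-D3(BJ)/def2-SVP in the gas phase, for geometries and harmonic frequencies too; in this class one molecule passes through the saddle point. The energy that vibrations keep at absolute zero, the zero-point energy, differs between starting point and saddle point: that difference is added to the electronic barrier. This step's barrier: 94.1 kcal/mol in electronic energy, 91.5 kcal/mol with zero-point energy; the correction is -2.6 kcal/mol. Four in five of 97 counted steps of the class show a correction from -3.4 kcal/mol to -1.0 kcal/mol, median -1.9 kcal/mol; this step's correction lies inside that range. An estimate for a further step of the class: its electronic barrier with 1.9 kcal/mol taken off, give or take 1.5 kcal/mol; at least four counted steps in five bear that out. The rule's answer for this step is 92.2 kcal/mol, the calculated barrier 91.5 kcal/mol; they part by 0.7 kcal/mol: inside the margin.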